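I start with what is drawn. The reactant is `C/[CH:7]=[C:5](/N)[C:3](=[O:4])[NH:2]C`. C3 is a carbonyl carbon, double-bonded to O4. It carries the nitrogen N2, and N2 bears a hydrogen and a methyl group. On its other side C3 is attached to C5. C5 holds an amino group and is double-bonded to C7. C7 has one hydrogen and a methyl group.

Now the product, `C[C@@H:7]([C:5](N)=[C:3]=[O:4])[NH:2]C`. N2 is attached to C7 there. So N2-C3 breaks and N2-C7 forms. The methylamino group moves from one end of the chain C3, C5, C7 to the other end. C5-C7 drops to a single bond. C3-C5 rises to a double bond. C3 keeps O4, and it now has double bonds on both sides. C7 becomes a stereocentre with four different neighbours.

I count the atoms that take part. N2, C3, C5 and C7. At the saddle point these reacting atoms form a ring of four atoms.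

Everything happens in this single step. One bond to nitrogen goes, one comes.

The questions come next. How high is the barrier for such a shift? What does the reaction energy come to? How much does the barrier move when the level changes?

I need a convention for that. From here on, energies are given in electronic energy at B3LYP-D3(BJ)/def2-SVP in the gas phase, unless something else is named, and a barrier is counted from the minimum at the reactant end of the path.

I take the geometry's own level as the starting point. The other levels are single points on the geometries of that level.

For the climb, the calculation gives a barrier in electronic energy above the minimum at the reactant end of the path at B3LYP-D3(BJ)/def2-SVP in the gas phase that comes to 61.4 kcal/mol. For the two ends, it gives a 31.9 kcal/mol reaction energy in electronic energy between the minima at the two ends of the path at B3LYP-D3(BJ)/def2-SVP in the gas phase.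

Now I turn to the second level. The calculation then gives a barrier in electronic energy above the minimum at the reactant end of the path at B3LYP/def2-SVP//B3LYP-D3(BJ)/def2-SVP in the gas phase that comes to 61.1 kcal/mol. The ends are separated by a 31.3 kcal/mol reaction energy in electronic energy between the minima at the two ends of the path at B3LYP/def2-SVP//B3LYP-D3(BJ)/def2-SVP in the gas phase. As for the shift, at B3LYP-D3(BJ)/def2-SVP, in electronic energy, the D3(BJ) dispersion term moves the barrier, counted from the minimum at the reactant end of the path, by 0.3 kcal/mol, which counts as about the same.

Then the third level. There the calculation gives a barrier in electronic energy above the minimum at the reactant end of the path at ωB97M-V/def2-TZVP//B3LYP-D3(BJ)/def2-SVP in the gas phase that comes to 62.0 kcal/mol. The step comes with a 28.7 kcal/mol reaction energy in electronic energy between the minima at the two ends of the path at ωB97M-V/def2-TZVP//B3LYP-D3(BJ)/def2-SVP in the gas phase. What does this change of level do to the barrier? The calculation finds that going from B3LYP-D3(BJ)/def2-SVP to ωB97M-V/def2-TZVP//B3LYP-D3(BJ)/def2-SVP, in electronic energy in the gas phase, moves the barrier, counted from the minimum at the reactant end of the path, by 0.6 kcal/mol, which counts as about the same.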